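`n1nc2n(cnc2c(c1)-c1cc[c:1]([F:3])[c:8]([cH:6]1)-[c:10]1[cH:5]c2CN(C(c2c[c:7]1[O:4]C)=O)C)CC`

Neighbours first, around the moving part C8-C10, which joins a fluorinated benzene ring to the benzene ring of a fused lactam. No bond forms or breaks, and start and end are drawn alike: `n1nc2n(cnc2c(c1)-c1cc[c:1]([F:3])[c:8]([cH:6]1)-[c:10]1[cH:5]c2CN(C(c2c[c:7]1[O:4]C)=O)C)CC`. Around C8-C10, C1 bears a fluorine, C6 bears a hydrogen, C7 bears a methoxy group and C5 bears a hydrogen. What happens here is the passage of two joined aromatic rings through one plane. In the flat form C1 lines up with C5, and C6 with C7. Further out, the fluorinated ring carries a fused system of a five-membered and a six-membered ring with an ethyl group on nitrogen, and the lactam nitrogen carries a methyl group. A neural network potential named OrbMol v2 produced the energies and structures.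

The forecaster first paired the neighbours in the flat form, fluorine against H5 and the methoxy oxygen against H6, and took this as the less crowded planar arrangement, since fluorine and methoxy do not meet. The starting point was plain biphenyl, whose inner hydrogens clash on flattening while conjugation repays only a little. To that the forecaster added a small charge for fluorine and a somewhat bigger one for the methoxy oxygen, reasoning that its methyl could point away from the bond, towards the ring hydrogen on its far side. Weak attraction between the oxygen and fluorine lone pairs and the polarised hydrogens was taken to soften the cost, and the bond could stretch and the rings splay to relieve the rest. The sum stayed a low barrier. The fused lactam and the distant diazine-bearing group were set aside as mild electronic influences on this bond. With a substituent on each ring, the forecaster pictured a minimum twisted beyond plain biphenyl.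

Now the calculated geometry. At the saddle point the angle between the two ring planes comes to 1°; it is about 55° in the first minimum and about 55° in the second minimum. At the saddle point the torsion angle C1-C8-C10-C7 comes to -179°. At the saddle point C8-C10 stands at 1.51 Å; it is 1.49 Å in the first minimum and 1.49 Å in the second minimum. The angle C8-C10-C5 keeps the value 120° from start to end. Contacts on both edges come next. On the edge where C1 faces C5, the closest contact at the transition state is F3···H5 at 1.93 Å. At the saddle point, where C6 meets C7, H6···O4 is down to 1.93 Å. The potential stands in for ωB97M-V/def2-TZVPD. For the twist at the start the guess stood at 52°, about 3° too narrow.

Energies last. Barriers start from the starting form, in gas-phase electronic energy. The path from the first minimum makes a climb of 7.9 kcal/mol to the saddle point. The barrier belongs to a single starting conformer. End minus start is 0.2 kcal/mol, too little to call one the lower. On the barrier the forecaster named 4.2 kcal/mol, which is 3.7 kcal/mol too low. The passage with C1 facing C7 was not computed.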